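A: What sits on the metal in this step? `O=c1[nH]c(/C=C/c2ccc([CH:6]=[O:7])cc2)nc2ccccc12.[IrH+:3]<-1<-2<-3<-4<-5(<-[cH-]6[cH]2[cH]3[cH]4[cH]65)[O:4]CC[NH:1]1C>>O=c1[nH]c(/C=C/c2ccc([CH2:6][OH:7])cc2)nc2ccccc12.[Ir+:3]<-1<-2<-3<-45(<-[cH]6[cH]4[cH]1[cH]3[cH-]62)[O:4]CC[N:1]5C`

B: In the starting complex Ir3 bears cyclopentadienyl and an amino alkoxide. Hydride H3 is bonded to Ir3 as well, and the amino alkoxide closes a five-membered ring with the metal through O4 and N1, with a methyl group and H1 on N1. The charges drawn on the metal and on its ring cancel, and the complex is neutral.

A: The partner is an aldehyde, C6-O7, on a benzene ring, and a two-carbon alkene link joins that ring to a quinazolinone. What does the step do?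

B: The step is the reduction of a carbonyl group by an iridium hydride and the amine bound beside it. As drawn, C6-H3 and O7-H1 form, and Ir3-H3 and N1-H1 break. The two drawn molecules make up one complex at the start and at the end.

A: Behind coordinates and energies stands OrbMol v2 (a neural network potential). In the arrangement computed, the aromatic ring on C6 faces the ring ligand of Ir3.

B: The forecaster was given the structures, the type of step, the method and a remark on the start, and no number. The forecaster pictured one concerted but uneven delivery, and it took the strong iridium-hydrogen bond to mean that hydride movement led while the proton lagged, at a saddle somewhat early to central. It reasoned that a hydrogen bond from H1 to O7 already held the aldehyde in the start, polarising the carbonyl and sparing the barrier any cost of gathering the partners, though part of that stabilisation was lost on the way up. It judged that the alkoxide, a strong donor, pushed electron density toward iridium and made H3 more hydridic, while the plain ring ligand traded some donation for extra room. The forecaster also reasoned that the aldehyde was a fairly good, unhindered acceptor, its conjugation tempering C6 only slightly. Metal-hydride bonds, it judged, lengthened little even when well advanced, and the carbon-hydrogen contact remained long at the saddle. Charge separation went uncushioned in the gas phase, but the forecaster let the hydrogen bond offset it and committed to a low barrier.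

A: Now the calculation.

B: OrbMol v2 imitates ωB97M-V/def2-TZVPD, and a small network taught at that level on similar steps corrected the electronic energies.

A: Give the energies.

B: Energies are gas-phase electronic energy, counted from the starting form. The calculation found a climb of 18.5 kcal/mol to the saddle point. The start is one located arrangement of the partners, in one conformer, which need not be the lowest. End minus start is 0.4 kcal/mol, too little to call one the lower. The electronic energies hold no zero-point energy, and a hydrogen moves in this step.

A: On the barrier the forecaster said 9.0 kcal/mol, which is 9.5 kcal/mol too low. Now follow the hydride.

B: In the starting form Ir3-H3 is 1.59 Å, at the top of the barrier 1.98 Å. The guess of 1.70 Å for Ir3-H3 in the transition state was 0.28 Å too short. C6-H3 goes from 1.21 Å at the top of the barrier to 1.10 Å in the final form. The guess for C6-H3 at the saddle, 1.60 Å, proved 0.39 Å too long. The hydride still bridges metal and carbon at the saddle point, nearer to carbon, while the proton is on the move. The angle Ir3-H3-C6 measures 143° at the top of the barrier.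

A: And the proton?

B: N1-H1 is 1.02 Å in the starting form and 1.16 Å at the top of the barrier. No length is given for O7-H1 at the transition state, where the method is less certain. In the final form O7-H1 comes to 0.98 Å.

A: What of the carbonyl and the five-membered ring?

B: At the top of the barrier O7-C6 reads 1.32 Å; it is 1.21 Å in the starting form and 1.41 Å in the final form. Ir3-N1 moves from 2.14 Å in the starting form to 2.09 Å at the top of the barrier and to 1.94 Å in the final form. Ir3-O4 stands at 1.98 Å at the top of the barrier, against 2.05 Å in the starting form and 1.96 Å in the final form.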